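Which bonds do I have to make and break in `COC(=O)[N-:2][N+:6](C)=[CH2:4].C=CC[CH:3]=[CH2:5]>>C=CC[C@H:3]1[CH2:4][N:6](C)[N:2](C(=O)OC)[CH2:5]1`? I read the labels. Two bonds form: C4-C3 and N2-C5. C4-N6 drops to a single bond. C3-C5 drops to a single bond. N6 carries the positive charge and the methyl group. N2 carries the negative charge and the ester group. C4 is a methylene end. On `C=CC[CH:3]=[CH2:5]`, C5 is a methylene end and C3 carries the allyl group. The terminal double bond of that allyl group stays as drawn. So C3, C4, N6, N2 and C5 end up in a five-membered ring in `C=CC[C@H]1CN(C)N(C(=O)OC)C1`. The step drawn here, read from left to right, is a 1,3-dipolar cycloaddition of an azomethine imine to an alkene.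

Now the saddle point. I take the endo transition state. It and the minima on both sides were optimised at B3LYP-D3(BJ)/def2-SVP in the gas phase. Every other level here is a single point on those geometries. So I have three questions. How high is the barrier? How large is the reaction energy? How far do these numbers differ from level to level?

Unless something else is named, an energy here is an electronic energy at B3LYP-D3(BJ)/def2-SVP in the gas phase and a barrier is counted from the separated molecules. I start at the geometry's own level. The calculation gives a barrier of 2.6 kcal/mol in electronic energy above the separated molecules at B3LYP-D3(BJ)/def2-SVP in the gas phase. For the whole step I write down a -51.8 kcal/mol reaction energy in electronic energy between the separate, relaxed molecules of the two sides at B3LYP-D3(BJ)/def2-SVP in the gas phase.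

Next I change the basis set. I keep the geometries. The saddle point now stands at a barrier of 7.2 kcal/mol in electronic energy above the separated molecules at B3LYP-D3(BJ)/def2-TZVP//B3LYP-D3(BJ)/def2-SVP in the gas phase. The whole step comes out with a -41.7 kcal/mol reaction energy in electronic energy between the separate, relaxed molecules of the two sides at B3LYP-D3(BJ)/def2-TZVP//B3LYP-D3(BJ)/def2-SVP in the gas phase. I note the shift: going from B3LYP-D3(BJ)/def2-SVP to B3LYP-D3(BJ)/def2-TZVP//B3LYP-D3(BJ)/def2-SVP, in electronic energy in the gas phase, raises the barrier, counted from the separated molecules, by 4.6 kcal/mol.

One more level to go. This time I change the functional as well as the basis set. The geometries remain those I started with. The single points yield a barrier of 7.1 kcal/mol in electronic energy above the separated molecules at ωB97X-D/6-311+G(d,p)//B3LYP-D3(BJ)/def2-SVP in the gas phase. For the whole step I get a -53.5 kcal/mol reaction energy in electronic energy between the separate, relaxed molecules of the two sides at ωB97X-D/6-311+G(d,p)//B3LYP-D3(BJ)/def2-SVP in the gas phase. I note this shift too: going from B3LYP-D3(BJ)/def2-SVP to ωB97X-D/6-311+G(d,p)//B3LYP-D3(BJ)/def2-SVP, in electronic energy in the gas phase, raises the barrier, counted from the separated molecules, by 4.5 kcal/mol.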